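`[BH3-:1][NH3+:9].C[C:2](C)=[N:4]c1ccc(Br)cc1>>[BH2:1][NH2:9].C[CH:2](C)[NH:4]c1ccc(Br)cc1`

`[BH3-:1][NH3+:9].C[C:2](C)=[N:4]c1c(F)c(F)c(F)c(F)c1F>>[BH2:1][NH2:9].C[CH:2](C)[NH:4]c1c(F)c(F)c(F)c(F)c1F`

The pair shown is made of two reactions of a single class: each time, from left to right as drawn, a transfer of two hydrogens from an amine borane to an imine.

The 4-bromophenyl member and the pentafluorophenyl member have the same amine borane on the left-hand side, with B1 bonded to N9, and each pairs it with an imine in which C2 carries two methyl groups and is double-bonded to N4. On the right-hand side, both members have the same small molecule containing B1 and N9, each of these atoms bearing two hydrogens, and each member has a secondary amine in which C2 and N4 each bear a new hydrogen. B1 carries a formal negative charge and N9 a formal positive charge on the left-hand side; on the right-hand side both atoms are neutral. The right-hand side has two bonds that the left-hand side lacks, H9-N4 and H1-C2. H9-N9 and B1-H1 are gone. C2-N4 drops to a single bond.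

The one group that is changed is the aryl group on N4. The 4-bromophenyl member has a bromine on the ring carbon opposite the one bonded to N4, whereas the pentafluorophenyl member has a fluorine on each of the five other ring carbons. On both sides of each reaction, the group stands directly on N4, an atom whose bonds change, and N4 links it to C2. The halogens sit further off, on the ring.

For both members the reaction energy is taken between the separate, relaxed molecules of the two sides, right-hand side less left-hand side; the structures of reactants and products were optimised once, in the gas phase, and both media use them; the four reaction energies are electronic energies, computed at B3LYP-D3(BJ)/def2-SVP; lower means more negative or less positive, and a lower member is named only where the two differ by more than 1.0 kcal/mol.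

The 4-bromophenyl member's reaction energy in the gas phase amounts to -29.1 kcal/mol, the pentafluorophenyl member's to -28.9 kcal/mol; neither is named as the lower, since 0.2 kcal/mol is too close to call.

Taken in a conductor-like polarizable continuum model of acetonitrile, the reaction energy is -18.5 kcal/mol in the 4-bromophenyl member's case and -17.0 kcal/mol in the pentafluorophenyl member's: the 4-bromophenyl member is lower in reaction energy by 1.5 kcal/mol.

Subtracting the 4-bromophenyl member's reaction energy from the pentafluorophenyl member's gives the energy of a formal exchange: the pentafluorophenyl member's reaction forwards, the 4-bromophenyl member's backwards.

From the gas phase to the conductor-like model of acetonitrile, +10.6 kcal/mol is the shift of the 4-bromophenyl member's reaction energy and +11.9 kcal/mol that of the pentafluorophenyl member's; the difference between the two changes by 1.3 kcal/mol, from +0.2 kcal/mol to +1.5 kcal/mol.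

From 125 reactions of this class 151 pairs were formed and counted: a reaction energy shifts by 10.8 kcal/mol in the median, a difference by 0.5 kcal/mol (sizes only); eight in ten differences change by 1.1 kcal/mol at most; a lower member can be named in the gas phase in 95 pairs: in the conductor-like model of acetonitrile the same member is lower in 91, the other in none, and the call is too close in 4; this pair is one of the pairs counted for the class.

If a pair is a new one of this class, take the difference as it stands in the gas phase and use that value in the conductor-like model of acetonitrile: eight pairs out of ten stay within 1.1 kcal/mol; of the 95 ranked pairs the ranking survives in 91; single reaction energies are shifted at least twice as much, 10.8 kcal/mol against 0.5 kcal/mol in the median; the counts compare one setting with the other and give no verdict on the continuum model.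

The rule, applied to this pair, misses by 1.3 kcal/mol, outside the 1.1 kcal/mol allowed; no ranking can be given in the gas phase; in the conductor-like model of acetonitrile the 4-bromophenyl member is the lower.

How often such an estimate holds was counted on some computed cases of the class; for further cases it may hold less often.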